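The reaction as drawn is `CO/[CH:1]=[CH:9]/[CH:6]=[CH:7]/C.C[C:8]#[C:4]C#N>>CO[C@@H:1]1[CH:9]=[CH:6][C@H:7](C)[C:4](C#N)=[C:8]1C`. Four groups sit on the atoms that gain a bond: a methoxy group on C1, a methyl group on C7, a methyl group on C8 and a cyano group on C4. C7 is joined to C4 and C1 to C8, so a six-membered ring closes. In the same step C6-C9 rises to a double bond, C9-C1 and C7-C6 drop to single bonds, and C4-C8 drops from a triple to a double bond.

The second member keeps the alkyne `C[C:8]#[C:4]C#N` and replaces the diene `C/[CH:7]=[CH:6]/[CH:9]=[CH:1]/OC` by the diene `C/[CH:7]=[CH:6]/[CH:9]=[CH:1]/COC`. The one change is on C1, an atom that gains a bond: the oxygen bonded directly to C1 in the methoxy member is separated from it by a methylene carbon in the methoxymethyl member. C7, C4 and C8 keep their groups.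

Three questions are open. How high is the barrier in each member? How far has each new bond come at the transition state? Does the change reach C7-C4, at the other end of the diene, or does it stay at C1?

Energies are given in electronic energy at ωB97M-V/def2-TZVP//B3LYP-D3(BJ)/def2-SVP in the gas phase and a barrier is counted from the separated molecules, unless something else is named. In the calculation, going from the methoxy member to the methoxymethyl member raises the barrier in electronic energy above the separated molecules at ωB97M-V/def2-TZVP//B3LYP-D3(BJ)/def2-SVP in the gas phase by 1.7 kcal/mol, from 21.9 kcal/mol to 23.6 kcal/mol.

Now the two transition states, where by bond order is meant the Wiberg bond order in the IAO basis, by charge the IAO charge, at B3LYP-D3(BJ)/def2-SVP. The varied group stands on C1, and the bond to ask about next is C1-C8. The two members are about the same in the share of its change in bond order that C1-C8 has made, the charge on C7 and the charge on C4, all at the transition state. The other new bond is C7-C4. On this bond, C7-C4 has made 27% of its change in bond order at the transition state of the methoxy member, and C7-C4 has made 22% of its change in bond order at the transition state of the methoxymethyl member. Within the second member, at the transition state of the methoxymethyl member, C1-C8 is further along than C7-C4. As for the place on the path, the transition state is early in both members.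

C1 is the atom that carries the varied group, and its charge is the next thing to look at. Here the charge on C1 at the transition state of the methoxy member, 0.08 e, is more positive than that at the transition state of the methoxymethyl member, -0.12 e. C8 is the atom that C1 is bonding to, and at that atom the charge on C8 at the transition state of the methoxy member, 0.00 e, is more negative than that at the transition state of the methoxymethyl member, 0.03 e.

Where does the step end? At the ring, the reaction energy in electronic energy between the separate, relaxed molecules of the two sides at ωB97M-V/def2-TZVP//B3LYP-D3(BJ)/def2-SVP in the gas phase for the methoxymethyl member, -62.1 kcal/mol, is lower than that for the methoxy member, -58.4 kcal/mol.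

One further comparison concerns the barriers of the two members: the barrier in electronic energy above the separated molecules at B3LYP-D3(BJ)/def2-SVP in the gas phase for the methoxy member, 15.8 kcal/mol, and that for the methoxymethyl member, 16.1 kcal/mol, are about the same.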